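Let us start with the bonds, and you can follow them on the labelled reaction `C[CH:7](N[C:9](N)=[O:1])[N:5]=O>>C[CH:7]1N[C:9]1(N)[O:1][N:5]=O`. C7-C9 forms and N5-O1 forms, while C7-N5 breaks. Look at the starting molecule `C[CH:7](N[C:9](N)=[O:1])[N:5]=O`. C7 carries a methyl group, the nitroso nitrogen N5, and a nitrogen that leads on to the carbonyl carbon C9. C9 holds an amino group and is doubly bonded to O1. In `C[CH:7]1N[C:9]1(N)[O:1][N:5]=O` the nitroso group has left C7 and sits on O1, and C9-O1 drops to a single bond. C7, the bridging nitrogen and C9 are now all joined to one another, so the product contains a three-membered ring.

What do the reacting atoms look like at the saddle point? C7, N5, O1 and C9 form a ring of four atoms there.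

The saddle point and the minima on either side of it were optimised at B3LYP-D3(BJ)/def2-SVP in the gas phase. Every other level you will meet is a single point on those geometries. Before any energy, you need the convention: what follows is electronic energy at B3LYP-D3(BJ)/def2-SVP in the gas phase wherever nothing else is named, with each barrier counted from the minimum at the reactant end of the path.

Now the questions. How high is the barrier of this step at the level of the geometries? What do the other levels give for it? And which way does each of them move the number, and by how much?

Take the barriers one level after another: on the geometries optimised at B3LYP-D3(BJ)/def2-SVP, the saddle point's and those of the minima on both sides, the barrier in electronic energy above the minimum at the reactant end of the path in the gas phase comes to 68.9 kcal/mol at B3LYP-D3(BJ)/def2-SVP, 69.4 kcal/mol at B3LYP/def2-SVP, 75.0 kcal/mol at M06-2X/def2-TZVP and 74.3 kcal/mol at ωB97M-V/def2-TZVP.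

What about the reaction energy? At the level of the geometries the step has a reaction energy of 49.6 kcal/mol in electronic energy between the minima at the two ends of the path at B3LYP-D3(BJ)/def2-SVP in the gas phase. With the dispersion term left out you find a reaction energy of 49.3 kcal/mol in electronic energy between the minima at the two ends of the path at B3LYP/def2-SVP//B3LYP-D3(BJ)/def2-SVP in the gas phase. The next level yields a reaction energy of 46.7 kcal/mol in electronic energy between the minima at the two ends of the path at M06-2X/def2-TZVP//B3LYP-D3(BJ)/def2-SVP in the gas phase. The remaining one yields a reaction energy of 46.4 kcal/mol in electronic energy between the minima at the two ends of the path at ωB97M-V/def2-TZVP//B3LYP-D3(BJ)/def2-SVP in the gas phase.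

Now the shifts, in the same order of levels. What does the dispersion term do to the barrier? As computed, at B3LYP-D3(BJ)/def2-SVP, in electronic energy, the D3(BJ) dispersion term moves the barrier, counted from the minimum at the reactant end of the path, by 0.5 kcal/mol, which counts as about the same. Next, set against B3LYP-D3(BJ)/def2-SVP, M06-2X/def2-TZVP//B3LYP-D3(BJ)/def2-SVP raises the barrier, counted from the minimum at the reactant end of the path, by 6.1 kcal/mol, both in electronic energy in the gas phase. And to close the series, set against B3LYP-D3(BJ)/def2-SVP, ωB97M-V/def2-TZVP//B3LYP-D3(BJ)/def2-SVP raises the barrier, counted from the minimum at the reactant end of the path, by 5.3 kcal/mol, both in electronic energy in the gas phase.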